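`[CH:8]#[N+:7][S-:9].C[CH:3]=[CH2:5]`

A methyl group on C3, hydrogens alone on C5 and on C8, and a bare sulfur at S9: those are the groups at the reacting atoms in `[CH:8]#[N+:7][S-:9].C[CH:3]=[CH2:5]>>C[C@@H:3]1[S:9][N:7]=[CH:8][CH2:5]1`. As drawn, from left to right, this step is a 1,3-dipolar cycloaddition of a nitrile sulfide to an alkene.

The nitrile sulfide `[CH:8]#[N+:7][S-:9]` is a chain of three atoms: C8, N7 and S9. C8 is its carbon end and carries one hydrogen. A triple bond joins C8 to N7. N7 bears a formal positive charge and has no substituent of its own. A single bond joins it to S9, the sulfur end of the chain, which bears a formal negative charge. The alkene `[CH2:5]=[CH:3]C` is propene. C3 carries the methyl group and one hydrogen, C5 is a methylene end with two hydrogens, and a double bond joins the two.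

Two bonds form, and none breaks. C8-C5 forms between the carbon end of the nitrile sulfide and the methylene end of the alkene. S9-C3 forms between the sulfur end and the alkene carbon that carries the methyl group. C5-C3 drops to a single bond. C8-N7, drawn triple in the nitrile sulfide, is drawn double in the product.

The product `C[C@H:3]1[CH2:5][CH:8]=[N:7][S:9]1` is a five-membered ring of one sulfur, one nitrogen and three carbons, and it has no formal charges. C3 now bears S9, C5, the methyl group and one hydrogen; it is a stereocentre, drawn as one configuration. C5 is now a ring methylene, and C8 keeps its one hydrogen.

In this class two molecules meet at the saddle point; level, geometries and harmonic frequencies: B3LYP-D3(BJ)/def2-SVP, gas phase; both barriers count from the separated molecules. The energy that vibrations keep at absolute zero, the zero-point energy, differs between starting point and saddle point: that difference is added. In electronic energy 4.4 kcal/mol, with zero-point energy 5.8 kcal/mol: this reaction's correction comes to +1.4 kcal/mol. Over 491 counted reactions of the class: a median of +1.0 kcal/mol, +0.7 kcal/mol to +1.3 kcal/mol for four in five. A margin of 0.3 kcal/mol around the electronic barrier plus 1.0 kcal/mol took in at least four in five of these reactions: keep it for a further reaction. This reaction's own sum, 5.4 kcal/mol, misses the computed 5.8 kcal/mol by 0.4 kcal/mol: outside the margin.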